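Question: for the rearrangement `O=C(O)[C:1]1([CH:5]=[C:9]=[O:6])N[NH:2]1>>O=C(O)[c:1]1[nH][nH:2][c:9](=[O:6])[cH:5]1`, what does a reader of the bare structures foresee for the barrier and for the transition state, and what does the calculation give?

The forecaster thought at once of a ring expansion, with a three-membered ring expected to open while a five-membered ring closes. The forecaster reasoned that the small ring should give up its carbon-nitrogen bond at a low price. It reasoned that the central carbon of the ketene group should take up a nitrogen lone pair readily, and that the ketene would need only a slight bend for this. The forecaster judged that the product would be a conjugated five-membered ring, so the step should release a great deal of energy. The forecaster inferred that a step of that kind should have a transition state close to the reactant in shape. The breaking bond was expected to be stretched only somewhat, and the forming contact was expected to be still long. The forecaster argued that the nitrogen would have to swing toward its new partner while tethered to the old one, and that this should cost something. The forecaster concluded that the barrier should be neither tiny nor high.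

Now the structures as drawn. In the reactant `O=C(O)[C:1]1([CH:5]=[C:9]=[O:6])N[NH:2]1`, C1 is a member of a three-membered ring with two nitrogen atoms, one of them N2. C1 also bears a carboxylic acid group and the carbon C5. C5 is doubly bonded to C9, and C9 is doubly bonded to O6. In the product `O=C(O)[c:1]1[nH][nH:2][c:9](=[O:6])[cH:5]1`, N2 is bonded to C9. Between the two pictures, N2-C9 forms and N2-C1 breaks. The reacting atoms N2, C1, C5 and C9 make a ring of four atoms at the saddle point.

The RGD1 data set gives the saddle point and the energies: electronic energies at B3LYP-D3/TZVP in the gas phase, each side as the set optimised it. Ours, on the set's geometries, are the bond orders (Wiberg, IAO basis) and the IAO charges, at B3LYP-D3(BJ)/def2-SVP. The set assigned the saddle point to this reaction with a trained classifier, and it reports no path followed from it at a DFT level.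

For the geometry of the saddle point the calculation gives lengths of 1.74 Å for N2-C9 and 1.83 Å for N2-C1 at the transition state. The same two bonds can be described by their bond orders, where the calculation finds an N2-C9 bond order of 0.59 and an N2-C1 bond order of 0.52. On how far each has come: N2-C9 stands at 53% of its change in bond order, and N2-C1 stands at 50% of its change in bond order. On the pair as a whole: the two forming and breaking bonds have made 52% of their change in bond order on average. The neighbouring bonds of the four-atom ring take part as well, and the calculation gives a C9-C5 bond order of 1.34, a C1-C5 bond order of 1.19 and a C9-O6 bond order of 1.86. The charges on the three atoms at the centre of the change are N2 with a charge of -0.29 e, C9 with a charge of 0.42 e and C1 with a charge of 0.20 e.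

With the geometry described, the energies can be taken up. The calculation gives a 41.9 kcal/mol barrier above the reactant. For the balance between the two sides it gives a reaction energy that comes to -47.8 kcal/mol. For the way back it gives a reverse barrier of 89.8 kcal/mol above the product.

The verdicts come item by item. On the forming bond: the blind forecast of 2.00 Å for N2-C9 at the transition state was 0.26 Å too long. On the breaking bond: the forecast of 1.75 Å for N2-C1 was 0.08 Å too short, which counts as a hit. On the position of the saddle point: the blind forecast that the transition state would be early does not hold: the transition state is central. On the height of the climb: the blind forecast of 20.0 kcal/mol for the barrier was 21.9 kcal/mol too low.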